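Read the groups at the reacting atoms in this reaction: `O=[CH:3][CH2:9][CH2:1][OH:6]>>O=[C:3]=[CH2:9].[H][H].[O:6]=[CH2:1]`. Sorted by what happens to the bonds, this step stands with steps that start from one molecule, from two public data sets, recomputed at one level, in which likewise a hydrogen-hydrogen bond forms, a carbon-carbon bond breaks, a carbon-hydrogen bond breaks, a hydrogen-oxygen bond breaks, a carbon-carbon single bond becomes a double bond and a carbon-oxygen single bond becomes a double bond. The class takes in which changing bonds share an atom and leaves out all else in a structure; in size the members go up to 8 non-hydrogen atoms. What sits at the two ends of the chain in `O=[CH:3][CH2:9][CH2:1][OH:6]`? At one end you have an aldehyde group: C3 carries H3 and a doubly bonded oxygen. At the other end you have a hydroxyl group: O6 carries H6 and is attached to C1, a methylene carbon. Between them stands C9, a second methylene carbon, bonded to both C3 and C1. How many bonds break? Three: C3-H3, O6-H6 and C1-C9. And which one forms? H6-H3, joining the two hydrogens that were on C3 and O6. What of the atoms that lose those bonds? C9-C3 rises to a double bond, and O6-C1 rises to a double bond. What shape do the reacting atoms take at the saddle point? They form a ring of six atoms: H3, C3, C9, C1, O6 and H6. Three molecules stand on the product side: ketene `[CH2:9]=[C:3]=O`, with C3 now bearing two double bonds, hydrogen `[H][H]`, and formaldehyde `[CH2:1]=[O:6]`, with C1 now bearing O6 and two hydrogens. Measured from the minimum at the reactant end of the path, the two barriers share one level, B3LYP-D3(BJ)/def2-SVP in the gas phase, which also gave geometries and harmonic frequencies; in this class one molecule passes through the saddle point. At absolute zero the vibrations still hold energy, the zero-point energy; its change up to the saddle point corrects the electronic barrier. -6.7 kcal/mol: that is the correction of this step, whose barrier is 76.1 kcal/mol in electronic energy and 69.4 kcal/mol with zero-point energy. 41 steps of the class are counted: their median correction is -7.3 kcal/mol, and four of five run from -8.4 kcal/mol to -6.2 kcal/mol; this step's correction lies inside that range. An estimate for a further step of the class: its electronic barrier with 7.3 kcal/mol taken off, give or take 1.1 kcal/mol; at least four counted steps in five bear that out. For this step the median correction gives 68.8 kcal/mol, the computed barrier 69.4 kcal/mol: a gap of 0.6 kcal/mol, inside the margin. This step's electronic barrier is better taken from ωB97M-V/def2-TZVP, which on the same geometries gives 85.2 kcal/mol.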